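Which bonds have to be made and broken, named by their atom labels, in `CO[B:3](OC)[CH2:8]/[CH:4]=[CH:7]/Cl.C=C[CH:6]=[O:5]>>C=C[C@@H:6]([C@H:7](Cl)[CH:4]=[CH2:8])[O:5][B:3](OC)OC`?

As drawn, from left to right, this step is an allylboration of an aldehyde.

Two bonds form: C7-C6 joins a carbon of the boron compound to the aldehyde carbon, and B3-O5 joins boron to the aldehyde oxygen. One bond breaks: C8-B3, which ties boron to its carbon chain. Three further bonds change order. C4-C8 rises to a double bond, C7-C4 drops to a single bond, and O5-C6 drops to a single bond.

What sits at these atoms in the boron compound? B3 bears two methoxy groups and C8, a methylene carbon joined to C4. C4 and C7 share a double bond, drawn with C8 and the chlorine trans across it. C4 and C7 each bear one hydrogen, and C7 also bears the chlorine.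

And in the other molecule? O5 is double-bonded to C6, and C6 bears one hydrogen and a vinyl group. That vinyl group and the two methoxy groups on boron stand outside the list of bonds that change.

What is new in the product? A carbon-carbon bond now links two stereocentres, C6 and C7, each drawn with a defined configuration: C6 carries the oxygen, C7 the chlorine. B3 now bears three oxygens, and C8 is the methylene end of a vinyl group on C7.

What shape do the reacting atoms take at the saddle point? There B3, O5, C6, C7, C4 and C8 form a ring of six atoms, a chair.

Electronic energies in the gas phase, barriers from the complex of the two partners; both levels on geometries from B3LYP-D3(BJ)/def2-SVP. A complex of the two molecules lies 11.6 kcal/mol below them at B3LYP-D3(BJ)/def2-SVP, and the saddle point 1.7 kcal/mol below them: counted from the separated molecules the barrier would be negative, so the barriers here count from the complex. One caution: in a basis of this size each partner borrows the other's basis functions once the two are close, which lowers the complex and the transition state by a few kcal/mol against the separated molecules (basis-set superposition).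

This step's barrier is 9.9 kcal/mol at B3LYP-D3(BJ)/def2-SVP and 13.2 kcal/mol at B3LYP-D3(BJ)/def2-TZVP: it moves by +3.3 kcal/mol. The 112 steps of its class computed alike show +3.2 kcal/mol in the median for that change, eight of ten between +2.5 kcal/mol and +3.6 kcal/mol: this step lies inside that span. For a next step of this class computed alike: add the class's median to the barrier at B3LYP-D3(BJ)/def2-SVP and allow for 0.7 kcal/mol: in eight of ten or more of these steps the sum lay that near the barrier at B3LYP-D3(BJ)/def2-TZVP. This step's own sum, 13.1 kcal/mol, misses its barrier at B3LYP-D3(BJ)/def2-TZVP by 0.1 kcal/mol: within the allowance; with nothing added the two barriers lie 3.3 kcal/mol apart; this step is one of the 112 steps counted.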